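`N=[C:4]=[CH2:8].C=[CH:3][C:2]#[CH:6]`

Six atoms make up the ring in which the bonds change at the saddle point: C8, C4, C6, C2, C3 and H3. What has to be known about them? Start from the drawn structures. One molecule is `N=[C:4]=[CH2:8]`, the other `C=[CH:3][C:2]#[CH:6]`, and the single product is `[H]/N=[C:4](/[CH:6]=[C:2]=[C:3]=C)[CH3:8]`.

Two bonds form and one breaks. C4-C6 forms and joins the two carbon skeletons. C8-H3 forms and turns the methylene end into a methyl group. C3-H3 breaks. Around the ring the remaining bonds adjust as drawn: C8-C4 drops to a single bond, C6-C2 goes from a triple bond to a double bond, and C2-C3 rises to a double bond. The product thus carries three cumulated double bonds beside the imine carbon C4.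

The saddle point and the minima on both sides of it were optimised at B3LYP-D3(BJ)/def2-SVP; each other level is a single point on those structures.

How high is the barrier for this step, and what does each level say of it? A convention is needed before any energy is named: what follows is electronic energy at B3LYP-D3(BJ)/def2-SVP in the gas phase wherever nothing else is named, with each barrier counted from the separated molecules.

On these structures, the barrier in electronic energy above the separated molecules in the gas phase, always with the saddle point and the minima on both sides as optimised at B3LYP-D3(BJ)/def2-SVP, comes to 36.7 kcal/mol at B3LYP-D3(BJ)/def2-SVP, 41.9 kcal/mol at B3LYP/def2-SVP and 45.4 kcal/mol at M06-2X/def2-TZVP.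

How far does each of the other two levels stand from the geometry's own? Take them in the same order. For the same functional name with its correction term left out, going from B3LYP-D3(BJ)/def2-SVP to B3LYP/def2-SVP//B3LYP-D3(BJ)/def2-SVP, in electronic energy in the gas phase, raises the barrier, counted from the separated molecules, by 5.2 kcal/mol. For the remaining level, going from B3LYP-D3(BJ)/def2-SVP to M06-2X/def2-TZVP//B3LYP-D3(BJ)/def2-SVP, in electronic energy in the gas phase, raises the barrier, counted from the separated molecules, by 8.7 kcal/mol.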